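The forecaster's first thought on seeing the two structures was what they would build. With labels on the reacting atoms, the step is drawn as `C/[CH:2]=[O+:8]/[O-:9].O=[N+]([O-])/[CH:7]=[CH:3]/C1CC1>>C[C@H:2]1[O:8][O:9][C@H:7]([N+](=O)[O-])[C@H:3]1C1CC1`. As drawn, from left to right, this step is a 1,3-dipolar cycloaddition of a carbonyl oxide to an alkene. Here partner A is `C/[CH:2]=[O+:8]/[O-:9]`, which bears C2, O8 and O9, and partner B is `O=[N+]([O-])/[CH:7]=[CH:3]/C1CC1`, which bears C3 and C7. Two bonds form, C2-C3 and O9-C7. The drawn product carries a five-membered ring holding two neighbouring oxygens.

What should the course of such a step look like? The forecaster reasoned that a step that only adds new bonds should be strongly downhill. It concluded that the transition state should therefore come early, with the new bonds still long.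

Which new bond should be the shorter one at that point? The forecaster thought the nitro group on C7 would pull electron density out of the alkene, but mistook C7 for the electron-poor end, which in this nitroalkene is the far carbon, C3. It reasoned, probably wrongly, that the cyclopropyl ring on C3 would help that carbon carry more of the filled orbital; such a donor tends to shift that orbital towards the other carbon, C7. C2 was thought to be the electron-poor terminus of the dipole. O9 was thought to be its electron-rich terminus. The forecaster reasoned that the main interaction should therefore join the empty orbital on C2 to the filled orbital at C3. The forecaster argued that pairing the electron-rich oxygen with a carbon burdened by the nitro group should hold O9-C7 back. C2-C3 was expected to be the shorter bond at the transition state, and O9-C7 was expected to stay clearly longer.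

How high should the barrier be? The forecaster judged partner A a reactive dipole and partner B an activated alkene. A low barrier was expected from that pairing.

Start with the geometry of the saddle point, which carries a single imaginary frequency of 263i cm-1. The optimised structure has C2-C3 at 2.32 Å at the transition state. The forecast of 2.15 Å for C2-C3 was 0.17 Å too short. On the oxygen side of the new ring, the computed structure shows O9-C7 at 2.22 Å. The forecast of 2.50 Å for O9-C7 was 0.28 Å too long. The guess that C2-C3 would be the shorter new bond at the transition state does not hold. The finished ring has C2-C3 at 1.54 Å at the product end of the path and O9-C7 at 1.37 Å. Of the stretching of the two forming bonds in the imaginary mode, C2-C3 makes up 62%, and of the stretching of the two forming bonds in the imaginary mode, O9-C7 makes up 38%.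

With the geometry settled, the energy comes next. Barriers are counted from the separated molecules; unless something else is named they are given in electronic energy, in the gas phase, at PBE0-D3(BJ)/def2-TZVP//B3LYP-D3(BJ)/def2-SVP. Over the whole step the calculation arrives at a reaction energy of -62.3 kcal/mol in electronic energy between the separate, relaxed molecules of the two sides at PBE0-D3(BJ)/def2-TZVP//B3LYP-D3(BJ)/def2-SVP in the gas phase. Reaching the saddle point has a price for each molecule: the electronic distortion energy of partner A at B3LYP-D3(BJ)/def2-SVP in the gas phase, 5.1 kcal/mol, and that of partner B, 5.5 kcal/mol, are about the same. Set against that price is an electronic interaction energy of -17.8 kcal/mol between the two distorted partners at the transition state at B3LYP-D3(BJ)/def2-SVP in the gas phase.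

Two starting points give two figures for the barrier. One figure is a barrier of 2.8 kcal/mol in electronic energy above the complex of the two partners at PBE0-D3(BJ)/def2-TZVP//B3LYP-D3(BJ)/def2-SVP in the gas phase. The other is a barrier of -3.2 kcal/mol in electronic energy above the separated molecules at PBE0-D3(BJ)/def2-TZVP//B3LYP-D3(BJ)/def2-SVP in the gas phase. The blind forecast of 9.0 kcal/mol for the barrier in electronic energy above the separated molecules at PBE0-D3(BJ)/def2-TZVP//B3LYP-D3(BJ)/def2-SVP in the gas phase was 12.2 kcal/mol too high. The separated molecules first bind to a complex that lies 6.0 kcal/mol below them; the saddle point lies above that complex and below the separated molecules: hence the minus sign.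

The orbitals come next. The calculation places the HOMO of partner A at -6.3 eV at B3LYP-D3(BJ)/def2-SVP and the LUMO of partner B at -2.3 eV at B3LYP-D3(BJ)/def2-SVP. Across the two pairings of filled and empty orbitals, the gap from the HOMO of partner B to the LUMO of partner A at B3LYP-D3(BJ)/def2-SVP, 5.6 eV, is larger than the gap from the HOMO of partner A to the LUMO of partner B at B3LYP-D3(BJ)/def2-SVP, 3.9 eV. Judged by the gaps at this level, the guess that the main interaction would join the dipole's empty orbital to the alkene's filled one does not hold.

Charges are IAO charges and bond orders are Wiberg bond orders in the IAO basis, at B3LYP-D3(BJ)/def2-SVP. At the saddle point the partners hold a net charge of 0.01 e on partner A at the transition state and a net charge of -0.01 e on partner B at the transition state.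

How far have the bonds come? Along the path the bonds change in one stage. Among the new bonds, the bond order of C2-C3 at the transition state, 0.26, and that of O9-C7, 0.24, are about the same. Among those already present, the saddle point has a bond order of 1.35 for C2-O8 at the transition state and a bond order of 1.55 for C3-C7. C2-C3 has covered 24% of the way to its product bond order, and O9-C7 has covered 20% of the way to its product bond order. On average the two forming bonds stand at 22% of their change in bond order. The blind forecast that the transition state would be early holds: the saddle point is early.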